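Which groups sit on the reacting atoms in `CC[C:7](/[CH:5]=[CH:3]\[CH:2]=[CH2:9])=[C:8]=O>>CC[C:7]1=[CH:5][CH:3]=[CH:2][CH2:9][C:8]1=O`? C7 carries an ethyl group and is joined to C8, the ketene carbon with its oxygen. C7 is also joined to C5, where a chain runs through C3 and C2 to the methylene end C9. C5, C3 and C2 each bear one hydrogen. As drawn, from left to right, this step is a six-electron ring closure of a dienylketene to a cyclohexa-2,4-dienone.

Which bonds change? The one new bond is C8-C9. C7-C5 and C3-C2 rise to double bonds, and C8-C7, C5-C3 and C2-C9 drop to single bonds. The product is drawn with a six-membered ring.

How high should the climb be? The forecaster reasoned that the chain would have to bend into a closed helical shape and partly give up its pi system. It reasoned that a ketene end should ease this cost because the ketene carbon would be electrophilic. The forecaster expected a barrier markedly below that of a plain hexatriene closure.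

And how far should the step fall? The forecaster reasoned that a strong sigma bond would be gained for a weak ketene pi bond. It expected the cumulated carbonyl to gain from becoming a conventional ketone carbonyl. It expected the conjugated dienone to keep much of the conjugation. The forecaster concluded that the closure should be clearly downhill.

What does the calculation give for the climb? Unless something else is named, an energy here is an electronic energy at ωB97M-V/def2-TZVP on geometries from B3LYP-D3(BJ)/def2-SVP in the gas phase, and a barrier is counted from the reactant at its lowest located minimum. The step faces a barrier of 12.2 kcal/mol in electronic energy above the reactant at its lowest located minimum at ωB97M-V/def2-TZVP//B3LYP-D3(BJ)/def2-SVP in the gas phase. The blind forecast of 20.0 kcal/mol for the barrier in electronic energy above the reactant at its lowest located minimum at ωB97M-V/def2-TZVP//B3LYP-D3(BJ)/def2-SVP in the gas phase came out 7.8 kcal/mol too high.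

Does that number depend on the kind of energy? The next entry is a barrier of 11.9 kcal/mol in electronic energy with zero-point energy above the reactant at its lowest located minimum at ωB97M-V/def2-TZVP//B3LYP-D3(BJ)/def2-SVP in the gas phase. Then comes a barrier of 11.1 kcal/mol in enthalpy above the reactant at its lowest located minimum at ωB97M-V/def2-TZVP//B3LYP-D3(BJ)/def2-SVP in the gas phase. After it stands a barrier of 13.4 kcal/mol in free energy (harmonic, 1 atm) above the reactant at its lowest located minimum at ωB97M-V/def2-TZVP//B3LYP-D3(BJ)/def2-SVP in the gas phase. The treatment of low modes is the next thing to vary. It brings a barrier of 13.0 kcal/mol in free energy (low modes after Grimme, 1 atm) above the reactant at its lowest located minimum at ωB97M-V/def2-TZVP//B3LYP-D3(BJ)/def2-SVP in the gas phase. The standard state names the pressure or concentration to which a free energy refers, and for a dissolved species that concentration is a mole per litre. Two further barriers refer to that state: a barrier of 13.4 kcal/mol in free energy (harmonic, 1 M) above the reactant at its lowest located minimum at ωB97M-V/def2-TZVP//B3LYP-D3(BJ)/def2-SVP in the gas phase and a barrier of 13.0 kcal/mol in free energy (low modes after Grimme, 1 M) above the reactant at its lowest located minimum at ωB97M-V/def2-TZVP//B3LYP-D3(BJ)/def2-SVP in the gas phase.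

Does it depend on the method? Keeping the structures of the saddle point and of the minima on both sides as B3LYP-D3(BJ)/def2-SVP gave them, the barrier in electronic energy above the reactant at its lowest located minimum in the gas phase is 9.7 kcal/mol at B3LYP-D3(BJ)/def2-SVP, 8.9 kcal/mol at PBE0-D3(BJ)/def2-SVP, 12.6 kcal/mol at ωB97X-D/6-311+G(d,p), 11.7 kcal/mol at ωB97X-D/def2-SVP and 12.2 kcal/mol at ωB97M-V/def2-TZVP. Three of these can also be read as a move away from the method that supplied the geometries. Going from B3LYP-D3(BJ)/def2-SVP to PBE0-D3(BJ)/def2-SVP//B3LYP-D3(BJ)/def2-SVP, in electronic energy in the gas phase, moves the barrier, counted from the reactant at its lowest located minimum, by 0.8 kcal/mol, which counts as about the same. Next, going from B3LYP-D3(BJ)/def2-SVP to ωB97X-D/def2-SVP//B3LYP-D3(BJ)/def2-SVP, in electronic energy in the gas phase, raises the barrier, counted from the reactant at its lowest located minimum, by 2.0 kcal/mol. Finally, going from B3LYP-D3(BJ)/def2-SVP to ωB97X-D/6-311+G(d,p)//B3LYP-D3(BJ)/def2-SVP, in electronic energy in the gas phase, raises the barrier, counted from the reactant at its lowest located minimum, by 2.9 kcal/mol.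

Where does the step lead? It closes on `CCC1=CC=CCC1=O`, with a -33.9 kcal/mol reaction energy in electronic energy between the minima at the two ends of the path at B3LYP-D3(BJ)/def2-SVP in the gas phase. Beside this stands a -34.1 kcal/mol reaction energy in electronic energy between the minima at the two ends of the path at ωB97M-V/def2-TZVP//B3LYP-D3(BJ)/def2-SVP in the gas phase. The third figure is a -30.9 kcal/mol reaction energy in electronic energy between the separate, relaxed molecules of the two sides at ωB97M-V/def2-TZVP//B3LYP-D3(BJ)/def2-SVP in the gas phase. The blind forecast of -22.0 kcal/mol for the reaction energy in electronic energy between the separate, relaxed molecules of the two sides at ωB97M-V/def2-TZVP//B3LYP-D3(BJ)/def2-SVP in the gas phase came out 8.9 kcal/mol too high.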